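In `C/[N:3]=[C:9](C)/[C:6](N)=[CH:5]\C>>C[N:3]1[C:9](C)=[C:6](N)[CH:5]1C` the bond to be made is C5-N3, and the bonds to be reworked are C6-C5, C6-C9 and C9-N3. What is called its class here: steps of two public data sets, computed anew, whose bonds form, break and change in order between the same elements and in the same pattern as this one's.

The starting molecule is an open chain with four atoms in a row, N3, C9, C6 and C5. It is an imine joined through its carbon to an alkene: N3 and C9 share a double bond, C6 and C5 share a double bond, and a single bond links C9 to C6. N3 carries a methyl group. C9, the imine carbon, carries a methyl group too. C6, the inner alkene carbon, carries an amino group, and C5, the end of the chain, carries one hydrogen and a methyl group. The molecule holds no ring, and its two chain ends, N3 and C5, stand three bonds apart.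

The step joins those two ends. C5-N3 forms, C6-C5 drops to a single bond, C9-N3 drops to a single bond, and C6-C9 rises to a double bond. Nothing leaves and nothing arrives, and no hydrogen moves from one atom to another, so the product is an isomer of the starting molecule.

What is new in it is a four-membered ring of N3, C9, C6 and C5, with its one double bond between C9 and C6. N3 now bears three single bonds, to its methyl group, C9 and C5, and C5 now bears N3, C6, its methyl group and its hydrogen; the amino group on C6 and the methyl group on C9 now stand on the two ends of the ring's double bond.

Gas phase, electronic energies, barriers from the minimum at the reactant end of the path; the geometries come from B3LYP-D3(BJ)/def2-SVP. Between B3LYP/def2-SVP and B3LYP-D3(BJ)/def2-SVP this step's barrier moves by -0.3 kcal/mol: from 46.0 kcal/mol to 45.7 kcal/mol. In its class, 261 steps computed alike, the same change comes to -0.1 kcal/mol in the median and to between -0.7 kcal/mol and +0.4 kcal/mol in eight of ten: this step lies inside that span. The class's median move, -0.1 kcal/mol, is small: what counts on a next step of this class computed alike is the allowance: the barrier at B3LYP/def2-SVP with the median added came within 0.6 kcal/mol of the barrier at B3LYP-D3(BJ)/def2-SVP in eight of ten or more of these steps. On this step itself 46.0 kcal/mol with the median added gives 45.9 kcal/mol, 0.2 kcal/mol from the 45.7 kcal/mol at B3LYP-D3(BJ)/def2-SVP: within that allowance; taken as it is, the barrier at B3LYP/def2-SVP misses that at B3LYP-D3(BJ)/def2-SVP by 0.3 kcal/mol; this step is one of the 261 steps counted.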